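Let us put the step on the board: `C(c1ccccc1)(=O)/[CH:7]=[CH:5]/c1nc2c(ncnc2n1[C@H]1[C@@H]([C@H](O)[C@H](O1)CO)O)N.[CH:6]1[CH:8]=[CH:1]C[CH:3]=1>>c12c(ncnc2N)n([C@@H]2O[C@H](CO)[C@@H](O)[C@H]2O)c(n1)[C@@H:5]1[C@@H:3]2C[C@H:1]([C@H:7]1C(c1ccccc1)=O)[CH:8]=[CH:6]2`. Look at C5 and C7 of the substrate, joined by a double bond. C5 sits on a ring carbon of the fused ring system, a carbon flanked by two ring nitrogens, and one of those nitrogens carries the sugar ring with its hydroxyl groups. C7 carries the carbonyl group, and the carbonyl carbon bears a phenyl ring. Across the board, the cyclopentadiene has C3 and C1 at the outer ends of its two double bonds, and a methylene group joins C3 to C1. C6 and C8 sit between them.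

In the product, C5 is bonded to C3 and C7 is bonded to C1, so C5-C3 and C7-C1 are new bonds. C5-C7 becomes a single bond. C3-C6 falls to a single bond, and so does C8-C1. C6-C8 becomes double.

The drawing shows a Diels-Alder reaction.

The two alkene carbons bear different groups, and that gives us something to ask of the transition state. A word on our vocabulary for what comes: GFN2-xTB yielded both the charges and the Wiberg bond orders. A neural network potential named OrbMol v2 yielded the coordinates and energies. The potential was trained to match ωB97M-V/def2-TZVPD. A small network trained on like steps at the potential's target DFT level corrected geometries and energies alike.

How long is each new bond at the saddle point? C7-C1 at the saddle point, 2.27 Å, is longer than C5-C3, 2.15 Å. Next to that we write C5-C3 at 1.57 Å at the path's end and C7-C1 at 1.57 Å at the path's product end.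

How much bond does each new contact carry? The optimised structure shows a C5-C3 bond order of 0.34 at the saddle and a C7-C1 bond order of 0.28.

And what about the bonds of the drawn double-bond system? On the substrate side we find a C5-C7 bond order of 1.41. In the ring of the cyclopentadiene we find a C3-C6 bond order of 1.44, a C6-C8 bond order of 1.40 and a C8-C1 bond order of 1.47.

Does charge flow between the partners, and in which direction? The cyclopentadiene has given up electron density at the saddle point, and the substrate has taken up electron density at the saddle point.

Now we need energies. For what comes next, numbers mean gas-phase electronic energy, measured from the separate molecules.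

How high is the transition state? The calculation shows a barrier of 6.9 kcal/mol. The barrier belongs to one starting conformer.

And how do the two sides of the step stand to each other? Computed, this step has a reaction energy that comes to -32.4 kcal/mol between the separate, relaxed molecules of both sides. The carbonyl group on the alkene lies under the diene (endo), and the other approach is not told here.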